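As drawn, the two partners are `C[C:2](=O)[OH:9]` and `C/[CH:3]=[CH:5]\N`. In the acid, C2 carries a methyl group, a doubly bonded oxygen and the hydroxyl oxygen O9. In the alkene partner, C5 bears the amino group and C3 bears a methyl group. The product is `C[C:2](=O)[C@@H:5](N)[C@@H:3](C)[OH:9]`. To get there, C2-C5 forms, O9-C3 forms, and C2-O9 breaks, while C5-C3 drops to a single bond. The acyl group ends on the carbon next to nitrogen and the hydroxyl group on the carbon next to the methyl group. The reacting atoms C2, C5, C3 and O9 make up a ring of four atoms at the transition state.

From the structures alone the forecaster reasoned that the polarity of the two partners was mismatched. In the forecaster's view the amino group should push electron density onto C3, so that C3 would want an electrophile and not an oxygen nucleophile. The forecaster argued that the hydroxyl group would be a poor leaving group where no proton is transferred. For these reasons the forecaster expected a barrier above that of ordinary polar additions. The forecaster thought that C2 would be the most electrophilic site and that C2-C5 should therefore change ahead of O9-C3. It reasoned that O9 would swing onto C3 only once C2 had pyramidalised toward C5. All changes were nevertheless expected to pass through a single saddle with no shoulder. The forecaster judged that the saddle should lie midway, with the carbon-carbon bond advanced and the oxygen transfer partly done.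

Two conventions are needed for following the path: barriers are counted from the complex of the two partners; unless something else is named they are given in electronic energy, in the gas phase, at B3LYP-D3(BJ)/def2-SVP, and bond orders are Wiberg bond orders in the IAO basis.

The place to look near the reactant end is the corner of the ring at C2, where one bond is to be made and another given up: at 23% of the stretch of the path in which the bonds change the electronic energy at B3LYP-D3(BJ)/def2-SVP in the gas phase is 41.5 kcal/mol above the complex of the two partners, with C2-C5 at 2.17 Å (bond order 0.17), O9-C3 at 2.26 Å (0.03), C2-O9 at 1.44 Å (0.89).

The top of the profile comes next. For this step the calculation gives a 60.1 kcal/mol barrier in electronic energy above the complex of the two partners at B3LYP-D3(BJ)/def2-SVP in the gas phase. The single-point refinement on the same geometry yields a 60.6 kcal/mol barrier in electronic energy above the complex of the two partners at ωB97M-V/def2-TZVP//B3LYP-D3(BJ)/def2-SVP in the gas phase. On the height, the blind forecast of 42.0 kcal/mol for the barrier in electronic energy above the complex of the two partners at B3LYP-D3(BJ)/def2-SVP in the gas phase was 18.1 kcal/mol too low. Regarding where the saddle lies, the blind forecast that the transition state would be central holds: judged by how far the bond changes have come, the transition state is central.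

Beyond the saddle the oxygen O9 is the atom to watch, caught between C2 and C3: at 73% of the stretch of the path in which the bonds change the electronic energy at B3LYP-D3(BJ)/def2-SVP in the gas phase is 42.1 kcal/mol above the complex of the two partners, with C2-C5 at 1.64 Å (bond order 0.83), O9-C3 at 1.72 Å (0.74), C2-O9 at 1.80 Å (0.35).

How do the two bonds to O9 relate? In the calculation, along the path O9-C3 and C2-O9 change together. Turning to the sequence of the two new bonds: the blind forecast that C2-C5 would change before O9-C3 along the path has the numbers leaning in its favour: they put C2-C5 ahead, though not by enough on every measure for a firm call. The forecast that the path would run in one stage holds: the path runs in one stage.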